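What sits on or next to the reacting atoms of `CC(C)[C:4]1=[CH:3][C@H:9]2[N:1]=[N:8][C@:11]1(C)[N:6]=[N:5]2>>CC(C)[c:4]1[c:11](C)[n:8][n:1][cH:9][cH:3]1.[N:5]#[N:6]`? C11 bears a methyl group and C9 a hydrogen. C4, the neighbour of C11, bears an isopropyl group, and C3, the neighbour of C9, bears a hydrogen. The step drawn here, read from left to right, is a retro-Diels-Alder loss of dinitrogen from the bicyclic adduct of an azine and an alkyne.

How is the reactant built? C9 and C11 are its two bridgeheads, and three bridges of two atoms each join them: C3 and C4, N1 and N8, and N5 and N6, each pair drawn with a double bond. Any two bridges close a six-membered ring.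

Which bonds go? C11-N6 and N5-C9 break, which frees the bridge of N5 and N6 as dinitrogen, a separate molecule in which N6-N5 rises to a triple bond.

What is new in the other product? Its ring is a pyridazine with N1 and N8 as neighbours. C11 now bears N8, C4 and its methyl group, and C9 bears N1, C3 and its hydrogen. C11-N8, C11-C4, C9-N1 and C9-C3 gain double-bond character, while N1-N8 and C4-C3 give up double-bond character.

On geometries from B3LYP-D3(BJ)/def2-SVP throughout: electronic energies in the gas phase, with barriers from the reactant at its lowest located minimum. Between B3LYP-D3(BJ)/def2-SVP and ωB97M-V/def2-TZVP this step's barrier moves by +0.9 kcal/mol: from 1.0 kcal/mol to 1.9 kcal/mol. The median move among 54 steps of its class computed alike is +0.9 kcal/mol; eight of ten are found in the span from +0.7 kcal/mol to +1.1 kcal/mol: this step lies inside that span. Take the barrier at B3LYP-D3(BJ)/def2-SVP of a next step computed alike and add the median of its class; the barrier at ωB97M-V/def2-TZVP should lie within 0.2 kcal/mol of that: of the steps counted, eight of ten or more bear that out. Before anything is added, this step's two barriers stand 0.9 kcal/mol apart; the median puts the sum at 1.9 kcal/mol, a distance of 0.0 kcal/mol: within the allowance. This step is itself among the 54 steps counted.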